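Question: for the step `C[C@@H:9]1[C:1](=[O:6])[CH2:2][CH:8]=[C:4]1c1cccc(C(F)(F)F)c1>>C/[CH:9]=[C:4](\c1cccc(C(F)(F)F)c1)[CH:8]=[CH2:2].[C-:1]#[O+:6]`, how high is the barrier, how long are the two breaking bonds at the transition state, and where on the path does that transition state stand?

The forecaster could see the structures, the bonds that change, the level and the medium, and it could see no number of the calculation. The step drawn here, read from left to right, is a cheletropic loss of carbon monoxide from a cyclic ketone to a diene. The reactant holds a five-membered ring made of C1, C2, C8, C4 and C9. C1 carries the carbonyl oxygen O6, C9 carries a methyl group, and C4 carries an aryl ring with a trifluoromethyl group. C9-C1 and C2-C1 break. C9-C4 rises to a double bond, C8-C2 rises to a double bond, C1-O6 rises to a triple bond, and C4-C8 drops to a single bond.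

The forecaster reasoned that two strong carbon-carbon bonds would have to stretch at once, and it expected the conjugation of the new diene to be the gain. The forecaster judged the aryl ring on C4 a further help to that diene. The forecaster concluded that the barrier should be demanding. The forecaster expected the two bonds to break unevenly. The forecaster reasoned that secondary C9 would become an allylic radical-like centre better stabilized than primary C2. The forecaster concluded that C9-C1 should run ahead and should be noticeably longer than C2-C1 at the transition state. The forecaster pictured both bonds stretched and the new double bonds partly formed. The forecaster concluded that the transition state should be central.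

Now the calculated geometry. The optimised reactant has C9-C1 at 1.54 Å at the reactant end of the path and C2-C1 at 1.53 Å. The saddle point, with a single imaginary frequency of 485i cm-1, has C9-C1 at 2.11 Å at the transition state. The forecast of 2.28 Å for C9-C1 came out 0.17 Å too long. Its other breaking bond appears as C2-C1 at 2.13 Å. The forecast of 2.02 Å for C2-C1 came out 0.11 Å too short, which counts as a hit.

The next question is how far the bonds have come. Bond orders are Wiberg bond orders in the IAO basis and charges are IAO charges, at B3LYP-D3(BJ)/def2-SVP. Around the carbonyl carbon the saddle point carries a bond order of 0.41 for C9-C1 at the transition state and a bond order of 0.40 for C2-C1. The chain of the future diene carries a bond order of 1.34 for C9-C4, a bond order of 1.43 for C8-C2 and a bond order of 1.38 for C4-C8. The departing carbonyl group has a bond order of 2.25 for C1-O6. On average the two breaking bonds stand at 58% of their change in bond order. The step has a synchronicity of 0.99 at the transition state, and at the transition state, C2-C1 and C9-C1 are about equally far along. Along the reaction coordinate, along the path C2-C1 and C9-C1 change together. The path has a single stage. As for the place of the saddle point on the path, the blind forecast that the transition state would be central holds: this is a central transition state.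

Energy is the final question. What follows is electronic energy at ωB97M-V/def2-TZVP on geometries from B3LYP-D3(BJ)/def2-SVP in the gas phase wherever nothing else is named, with each barrier counted from the minimum at the reactant end of the path. The calculation assigns the step a 25.1 kcal/mol reaction energy in electronic energy between the minima at the two ends of the path at ωB97M-V/def2-TZVP//B3LYP-D3(BJ)/def2-SVP in the gas phase. For the climb to the saddle point it has a barrier in electronic energy above the minimum at the reactant end of the path at ωB97M-V/def2-TZVP//B3LYP-D3(BJ)/def2-SVP in the gas phase that comes to 55.5 kcal/mol. The blind forecast of 42.0 kcal/mol for the barrier in electronic energy above the minimum at the reactant end of the path at ωB97M-V/def2-TZVP//B3LYP-D3(BJ)/def2-SVP in the gas phase came out 13.5 kcal/mol too low.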